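`N#Cc1cccc(-c2cc[c:7]([N:4]=[N+:5]=[N-:6])[n:8]c2)c1`

The one bond that has to be made is N8-N6, which joins the end of the azide chain to the pyridine nitrogen; as drawn, no bond has to be broken, and C7-N4 gains double-bond character in the same step. The whole change is `N#Cc1cccc(-c2cc[c:7]([N:4]=[N+:5]=[N-:6])[n:8]c2)c1>>N#Cc1cccc(-c2cc[c:7]3[n:4][n:5][n:6][n:8]3c2)c1`. The reactant, `N#Cc1cccc(-c2cc[c:7]([N:4]=[N+:5]=[N-:6])[n:8]c2)c1`, is a neutral molecule built from two linked aromatic rings. In its pyridine ring, N8 is the ring nitrogen, and the neighbouring ring carbon C7 carries the azide chain. That chain runs N4, N5, N6: N4 is attached to C7, N5 is the central atom with the formal positive charge, and N6 is the terminal atom with the formal negative charge. In the drawn reactant, N8 has two bonded neighbours and N6 has one.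

C7 bears no group besides the azide, and its other ring neighbour is a carbon with a hydrogen on it. The other ring neighbour of N8 is also a carbon with a hydrogen on it, and the next atom along is the carbon that bears the aryl group. That group is a phenyl ring, attached at the pyridine carbon para to C7, and it has a cyano group meta to the link between the two rings.

The product is `N#Cc1cccc(-c2cc[c:7]3[n:4][n:5][n:6][n:8]3c2)c1`, a bicyclic tetrazole. Its new five-membered ring holds C7, N4, N5, N6 and N8, which makes one carbon and four nitrogens, and it shares the atoms C7 and N8 with the six-membered ring. N8 has three bonded neighbours here, and the drawn product carries no formal charges. The cyanophenyl group stands on the same carbon of the six-membered ring as in the reactant, with its cyano group in the same meta position.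

This reaction's class has a card, which rests on 53 reactions of our own computing; each is, as drawn, an azide-tetrazole ring closure, and has a path that joins its two ends; all of them start from a 2-azidopyridine with a group at position 5. A barrier counts from the minimum at the reactant end of the path; all energies are electronic, at ωB97M-V/def2-TZVP//B3LYP-D3(BJ)/def2-SVP in the gas phase. The card's barriers have a median of 20.2 kcal/mol; eight of ten lie between 19.9 kcal/mol and 20.5 kcal/mol. Tried on its own members, each left out in turn, the median of the others misses the calculated barrier by 0.2 kcal/mol on the mean; 100% of these estimates lie within two kcal/mol. For this reaction the estimate, the median of the other members, is 20.2 kcal/mol. The barrier from the calculation itself is 20.5 kcal/mol. Against the card's middle eight tenths this barrier lies at the span's upper edge. At 0.3 kcal/mol too low, the estimate's miss is about as large as the card's mean error of 0.2 kcal/mol. At the saddle point, N8-N6 measures 1.97 Å to 1.98 Å in eight of ten of the card's reactions, 1.98 Å by the card's estimate and 1.97 Å in the calculation. As judged by how far its bonds have changed, the saddle point is early.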